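One molecule, `C[C:2]#[N+:8][CH2-:1]`, has a methyl group on C2. C2 is triple-bonded to N8, and N8 holds the methylene end C1, with a positive formal charge drawn on N8 and a negative one on C1. The other molecule, `C[C:7]#[C:3]c1ccccc1Cl`, has a methyl group on C7 and a chlorine-bearing phenyl ring on C3, with a triple bond between these two carbons.

What can these two molecules do to each other? Each offers two reacting ends, C1 and C2 on one side and C3 and C7 on the other, so two pairings are open.

Which atoms join on each path? Path 2 links C2 to C3 and C1 to C7: `C[C:2]#[N+:8][CH2-:1].C[C:7]#[C:3]c1ccccc1Cl>>C[C:2]1=[N:8][CH2:1][C:7](C)=[C:3]1c1ccccc1Cl`. Path 1 links C2 to C7 and C1 to C3: `C[C:2]#[N+:8][CH2-:1].C[C:7]#[C:3]c1ccccc1Cl>>C[C:2]1=[N:8][CH2:1][C:3](c2ccccc2Cl)=[C:7]1C`. Two bonds form on each path, and each product holds a five-membered ring. In the product of path 2, the aryl-bearing C3 stands next to C2, and the methyl-bearing C7 stands next to C1. In the product of path 1, the methyl-bearing C7 stands next to C2, and the aryl-bearing C3 stands next to C1.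

Which pairing should come more easily, judging by the structures alone? The forecaster reasoned that the empty alkyne orbital would be weighted on C7 and would draw C1 there. The forecaster mistook the methylene end for the carbene-like end, which in this molecule is C2, and so argued that the methylene end would prefer the more polarizable alkyne carbon, C3. The forecaster thought that the aryl ring would sit best on the small methylene end and away from the methyl-bearing C2. The forecaster judged that these two arguments should outweigh the orbital one. The forecaster expected that path 1 would have the lower barrier.

What follows is electronic energy at ωB97M-V/def2-TZVP on geometries from B3LYP-D3(BJ)/def2-SVP in the gas phase wherever nothing else is named, with each barrier counted from the separated molecules. The blind forecast that path 1 would have the lower barrier does not hold: the barrier in electronic energy above the separated molecules at ωB97M-V/def2-TZVP//B3LYP-D3(BJ)/def2-SVP in the gas phase on path 1, 8.1 kcal/mol, and that on path 2, 7.4 kcal/mol, are about the same.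

How far apart do the two paths stand? The barrier in electronic energy above the separated molecules at ωB97M-V/def2-TZVP//B3LYP-D3(BJ)/def2-SVP in the gas phase of path 2 and that of path 1 lie 0.7 kcal/mol apart, which counts as about the same. In the calculation, path 2 and path 1 lie too close to name a winner.

What do the two transition states look like? Charges are IAO charges and bond orders are Wiberg bond orders in the IAO basis, at B3LYP-D3(BJ)/def2-SVP. The transition state is early in both paths. Take the new bonds of path 2: C2-C3 has covered 15% of the way to its product bond order at the transition state of path 2, and C1-C7 has covered 21% of the way to its product bond order. Path 1 has its own pair: C2-C7 has covered 22% of the way to its product bond order at the transition state of path 1, and C1-C3 has covered 15% of the way to its product bond order.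

Where do the two transition states differ in charge? At the methylene end, the charge on C1 at the transition state of path 2, -0.28 e, is more negative than that at the transition state of path 1, -0.23 e. At the methyl-bearing end of the same molecule, the charge on C2 at the transition state of path 1, 0.05 e, is more negative than that at the transition state of path 2, 0.08 e. On the alkyne carbons, path 2 shows -0.09 e on C3 at the transition state of path 2 and -0.05 e on C7. Path 1 shows -0.11 e on C3 at the transition state of path 1 and -0.03 e on C7.

And the two products, each with C3-C7 drawn double in its ring? The reaction energy in electronic energy between the separate, relaxed molecules of the two sides at ωB97M-V/def2-TZVP//B3LYP-D3(BJ)/def2-SVP in the gas phase on path 1, -95.2 kcal/mol, and that on path 2, -95.9 kcal/mol, are about the same.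

One more view of the barriers comes from the method used for the geometries. The barrier in electronic energy above the separated molecules at B3LYP-D3(BJ)/def2-SVP in the gas phase on path 1, 4.4 kcal/mol, and that on path 2, 3.9 kcal/mol, are about the same.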